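Question: which bonds does the step `COC(=O)[N-:2][N+:7](C)=[CH2:4].C[CH:5]=[CH2:3]>>COC(=O)[N:2]1[N:7](C)[CH2:4][C@@H:5](C)[CH2:3]1` make, which bonds does it lose, and what is its reaction energy?

As drawn, from left to right, this step is a 1,3-dipolar cycloaddition of an azomethine imine to an alkene.

On the left side, N2 is the negative end of the dipole and carries a methoxycarbonyl group, so the carbonyl carbon of an ester group stands directly on that nitrogen. N7, its neighbour, bears the positive charge and a methyl group, and a double bond joins it to C4, an unsubstituted methylene end. The other molecule is propene: C5 bears the methyl group and one hydrogen, C3 is the terminal methylene carbon, and C5-C3 is the double bond.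

Two bonds form. C4-C5 is a new bond between the methylene end of the dipole and the methyl-bearing alkene carbon, and N2-C3 is a new bond between the acylated nitrogen and the terminal alkene carbon. As drawn, no bond is gone: C4-N7 drops to a single bond, and C5-C3 drops to a single bond. The product, `COC(=O)[N:2]1[CH2:3][C@H:5](C)[CH2:4][N:7]1C`, is a single neutral molecule, a pyrazolidine with a five-membered ring. Neither nitrogen carries a formal charge on this side. C5, which holds the methyl group, is a stereocentre, drawn with one configuration, whereas C3 and C4 are methylene groups.

The geometries, the harmonic frequencies and the energies all come from one level, B3LYP-D3(BJ)/def2-SVP in the gas phase; in this class two molecules become one; each reaction energy is the difference between the separate, relaxed molecules of the two sides: what the product side has, less what the reactant side has; each species counts as an ideal gas at 1 atm, 298.15 K. This step's reaction energy: -49.7 kcal/mol in electronic energy, -31.3 kcal/mol in free energy; the correction is +18.4 kcal/mol. The entropy term alone comes to +14.6 kcal/mol: the product is one molecule where two moved and turned freely, and that motion is now vibration; zero-point energy and thermal enthalpy make up the other +3.8 kcal/mol of the correction. Across all classes, over 22,021 computed steps in which two molecules become one (none larger than 28 non-hydrogen atoms), around a median of +18.1 kcal/mol, four in five of the corrections lie from +16.1 kcal/mol to +19.7 kcal/mol; a step of an unknown class can go by this: add 18.1 kcal/mol to its electronic reaction energy, give or take 2.0 kcal/mol. The margin is too narrow for some kinds of joining, though, whose correction is only about 15 kcal/mol. In this class by itself 238 steps are counted: a median correction of +18.7 kcal/mol, with four in five from +17.7 kcal/mol to +19.7 kcal/mol; this step's own correction lies inside that range. On a further step of the class the estimate of the reaction energy in free energy is its electronic reaction energy plus 18.7 kcal/mol, give or take 1.0 kcal/mol, as far as that range reaches from the median; what the margin covers is the correction's spread, not the error of a reaction energy. Worked on this step, the rule by the count of molecules gives -31.6 kcal/mol; computed: -31.3 kcal/mol; 0.3 kcal/mol apart, inside the count's margin of 2.0 kcal/mol. The class's rule on this step: -49.7 kcal/mol plus 18.7 kcal/mol gives -31.0 kcal/mol, 0.3 kcal/mol from the computed -31.3 kcal/mol, inside the class's margin of 1.0 kcal/mol; of the two rules neither lands nearer.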